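Read the drawing with me, and look at which groups sit on the reacting atoms: `O=[N+]([O-])c1ccc([C:6]#[N+:3][CH2-:7])cc1.C[N:4]=[CH2:8]>>C[N:4]1[CH2:7][N:3]=[C:6](c2ccc([N+](=O)[O-])cc2)[CH2:8]1`. On the left you have two partners. In the nitrile ylide, C6 carries a benzene ring, and that ring has a nitro group at the position across from C6. C6 is bonded to N3 by a triple bond, N3 bears a formal plus charge, and N3 holds C7, a methylene end with a formal minus charge. In the imine, N4 carries a methyl group and is double-bonded to C8, a methylene end with two hydrogens.

The step drawn here, read from left to right, is a 1,3-dipolar cycloaddition of a nitrile ylide to an imine.

Two bonds form in this step, C6-C8 and C7-N4. C8-N4, drawn double in the imine, drops to a single bond, and C6-N3, drawn triple in the nitrile ylide, drops to a double bond. The molecule on the right holds a five-membered ring. You can walk round that ring from N4 to C7, on to N3, on to C6, on to C8 and back to N4. The methyl group stays on N4, and the ring with the nitro group stays on C6. You will also see that N3 and C7 carry no formal charge on the right.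

The path has a single stage. To follow that path you need two conventions. What follows is electronic energy at B3LYP-D3(BJ)/def2-SVP in the gas phase wherever nothing else is named, with each barrier counted from the complex of the two partners. Bond orders are Wiberg bond orders in the IAO basis.

Keep your eye on C6 and C8, and on C7 and N4, the pairs that end up bonded. In the calculation, 1% into the stretch of the path in which the bonds change, the electronic energy at B3LYP-D3(BJ)/def2-SVP in the gas phase stands at 6.3 kcal/mol above the complex of the two partners; C6-C8 is 2.72 Å long (bond order 0.07), C7-N4 is 2.88 Å long (0.04).

Where does the transition state lie? The transition state comes at 41% of the stretch of the path in which the bonds change.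

How high is it? The calculation gives a barrier of 10.8 kcal/mol in electronic energy above the complex of the two partners at B3LYP-D3(BJ)/def2-SVP in the gas phase. Beside that stands a barrier of 10.7 kcal/mol in electronic energy above the complex of the two partners at ωB97M-V/def2-TZVP//B3LYP-D3(BJ)/def2-SVP in the gas phase.

How far have the two forming bonds come at that point? The two forming bonds have made 25% of their change in bond order at the transition state, on average: by that measure (under 40% early, over 60% late) it is early; where it lies on the way, in per cent of the stretch, is another measure.

Now keep watching C6, C8, C7 and N4 past the transition state. 97% into the stretch of the path in which the bonds change, the electronic energy at B3LYP-D3(BJ)/def2-SVP in the gas phase stands at 39.0 kcal/mol below the complex of the two partners; C6-C8 is 1.75 Å long (bond order 0.89), C7-N4 is 1.51 Å long (0.96).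

At 97% of that stretch the path is not yet at its end: the energy there lies 18.4 kcal/mol above the minimum at the product end of the path. For the whole step, the calculation finds a reaction energy in electronic energy between the minima at the two ends of the path at B3LYP-D3(BJ)/def2-SVP in the gas phase that comes to -57.4 kcal/mol. On the same geometries the more reliable ωB97M-V/def2-TZVP gives this step a reaction energy of -65.0 kcal/mol.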